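I write down what the forecaster saw: `[CH2:3]=[S+:6][O-:1].N#Cc1cccc([C:5]#[CH:9])c1>>N#Cc1cccc([C:5]2=[CH:9][CH2:3][S:6][O:1]2)c1`. The forecaster thought first of the sulfine as a dipole with two unlike ends.

The step drawn here, read from left to right, is a 1,3-dipolar cycloaddition of a sulfine (a thiocarbonyl oxide) to an alkyne. Partner A is `[CH2:3]=[S+:6][O-:1]`, which bears O1, C3 and S6, and partner B is `[CH:9]#[C:5]c1cccc(C#N)c1`, which bears C5 and C9.

I read the drawing before anything else. C3 joins C9, the terminal alkyne carbon. O1 joins C5, the internal alkyne carbon that carries the aryl ring. The cyano group sits meta to C5 on that ring. Two bonds form, C3-C9 and O1-C5, and a five-membered ring closes through C5, C9, C3, S6 and O1. C3-S6 drops to a single bond. The triple bond C5-C9 ends as the ring double bond. That much is settled, and I move on.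

Now I follow the forecaster step by step. The forecaster reasoned that the positive sulfur would make C3 the electrophilic end of the dipole. It argued that C9 would be the nucleophilic and open end of the alkyne. The forecaster expected the oxygen end to pair with C5. The aryl ring was thought to give C5 partial positive character. The meta cyano group was thought to enhance that character by induction. The forecaster concluded that C3-C9 should lead and O1-C5 should lag. It guessed a distance for each bond at the transition state, with C3-C9 the shorter of the two.

The barrier came next. The forecaster reasoned that bending the linear triple bond would cost energy. It thought that the sulfur-oxygen bond would burden the new ring as well. The forecaster assumed that the cyano group would lower the frontier orbitals of the alkyne only slightly. It guessed a barrier from these points.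

The last question was the position of the transition state. The forecaster expected long bonds, a partly bent alkyne and a strongly exothermic reaction. It concluded that the transition state should be early.

I turn to the calculation, and I need an energy now. The level is ωB97M-V/def2-TZVP//B3LYP-D3(BJ)/def2-SVP in the gas phase and the energies are given in electronic energy, unless something else is named; a barrier is counted from the separated molecules. First comes a barrier in electronic energy above the separated molecules at B3LYP-D3(BJ)/def2-SVP in the gas phase that comes to 9.7 kcal/mol. Next stands a barrier in electronic energy above the separated molecules at ωB97M-V/def2-TZVP//B3LYP-D3(BJ)/def2-SVP in the gas phase that comes to 20.5 kcal/mol. The blind forecast of 17.0 kcal/mol for the barrier in electronic energy above the separated molecules at ωB97M-V/def2-TZVP//B3LYP-D3(BJ)/def2-SVP in the gas phase lies 3.5 kcal/mol under the calculated value. Across the whole step I find a -53.4 kcal/mol reaction energy in electronic energy between the separate, relaxed molecules of the two sides at ωB97M-V/def2-TZVP//B3LYP-D3(BJ)/def2-SVP in the gas phase.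

Is this a true saddle point? It has a single imaginary frequency of 437i cm-1. Of the stretching of the two forming bonds in the imaginary mode, C3-C9 makes up 94%.

Where does the energy at that point go? Partner A needs 10.5 kcal/mol of electronic energy to distort partner A into its transition-state shape at B3LYP-D3(BJ)/def2-SVP in the gas phase. Partner B needs 7.4 kcal/mol of electronic energy to distort partner B into its transition-state shape at B3LYP-D3(BJ)/def2-SVP in the gas phase. Between the two stands an electronic interaction energy of -8.3 kcal/mol between the two distorted partners at the transition state at B3LYP-D3(BJ)/def2-SVP in the gas phase.

Now the geometry, one bond at a time. The optimised structure has C3-C9 at 2.05 Å at the transition state. The forecast of 2.15 Å for C3-C9 is 0.10 Å longer than the calculated value and counts as a hit. The oxygen end comes next, with O1-C5 at 2.64 Å. The forecast of 2.45 Å for O1-C5 is 0.19 Å shorter than the calculated value. For scale I take the finished ring, with C3-C9 at 1.51 Å at the product end of the path and O1-C5 at 1.36 Å.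

How far have the bonds come? Charges are IAO charges and bond orders are Wiberg bond orders in the IAO basis, at B3LYP-D3(BJ)/def2-SVP. The new bonds show a bond order of 0.42 for C3-C9 at the transition state and a bond order of 0.16 for O1-C5. The old framework shows a bond order of 1.34 for C3-S6, a bond order of 2.45 for C9-C5 and a bond order of 1.22 for S6-O1. C3-C9 has covered 41% of the way to its product bond order. O1-C5 has covered 14% of the way to its product bond order. The two forming bonds have made 28% of their change in bond order on average. The blind forecast that the transition state would be early holds: the transition state is early.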